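On seeing the two structures, the forecaster thought of a cycloaddition in which a three-atom unit of carbon, nitrogen and nitrogen would add across an alkene and close a ring in a single transition state. The drawn structures allow the bookkeeping to be done by hand. In the calculation, partner A is `[CH2:2]=[N+:7]=[N-:3]`, which bears C2, N3 and N7, and partner B is `C/[CH:6]=[CH:5]/B(OC)OC`, which bears C5 and C6. The labelled reaction is `[CH2:2]=[N+:7]=[N-:3].COB(OC)/[CH:5]=[CH:6]/C>>COB(OC)[C@H:5]1[N:3]=[N:7][CH2:2][C@@H:6]1C`. Two bonds form, C2-C6 and N3-C5, and no bond breaks as drawn. C5 carries the dimethoxyboryl group and C6 carries the methyl group. The product `COB(OC)[C@H:5]1[N:3]=[N:7][CH2:2][C@@H:6]1C` holds a ring of five atoms, made of C2, C6, C5, N3 and N7.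

The forecaster reasoned that the boryl group on C5 should act as a mild acceptor through its empty orbital. It reasoned that this would leave C6 as the end of the alkene open to a nucleophile. The carbon end of the three-atom unit was thought to be its nucleophilic end, so the forecaster expected its pairing with C6 to be the dominant interaction. From this the forecaster inferred that the carbon-carbon contact should be the tighter of the two at the saddle point, and that the nitrogen-carbon contact should remain the wider one. For the barrier, the forecaster argued that the activation by boron would be offset in part by the weakly donating methyl group on the attacked carbon. It reasoned further that the two methoxy groups would feed the empty orbital on boron and should temper its pull. The barrier was therefore expected to lie somewhat below that of an unactivated alkene, but it was expected to stay above that of an alkene with a strong acceptor. Finally, the forecaster reasoned that trading two pi bonds for two sigma bonds should release much energy, so the saddle point would come early on the path.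

The geometry is taken up at this point. As to the course of the reaction, the path runs in one stage, and the reacting atoms form a ring of five atoms at the saddle point, which is marked by a single imaginary frequency of 432i cm-1. The optimised saddle point has a C2-C6 distance of 2.15 Å at the transition state. For this carbon-carbon contact, the forecast of 2.22 Å for C2-C6 is 0.07 Å longer than the calculated value and counts as a hit. The second contact, between the terminal nitrogen and the boron-bearing carbon, appears with an N3-C5 distance of 2.45 Å. The forecast of 2.52 Å for N3-C5 is 0.07 Å longer than the calculated value and counts as a hit. For reference, the closed ring shows a C2-C6 distance of 1.54 Å at the product end of the path and an N3-C5 distance of 1.50 Å.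

The next question is how high the saddle point lies. A convention is needed for that: energies are given in electronic energy at ωB97M-V/def2-TZVP//B3LYP-D3(BJ)/def2-SVP in the gas phase, unless something else is named, and a barrier is counted from the separated molecules. What it costs to bring the two molecules into shape is answered by a decomposition, in which the 17.0 kcal/mol of electronic energy to distort partner A, the 7.5 kcal/mol of electronic energy to distort partner B and the electronic interaction energy of -15.4 kcal/mol between them add up to the barrier of 9.1 kcal/mol in electronic energy above the separated molecules at B3LYP-D3(BJ)/def2-SVP in the gas phase. Between the two costs, the electronic distortion energy of partner B at B3LYP-D3(BJ)/def2-SVP in the gas phase, 7.5 kcal/mol, is smaller than that of partner A, 17.0 kcal/mol. With the single-point energy on the same geometry, the calculation arrives at a barrier in electronic energy above the separated molecules at ωB97M-V/def2-TZVP//B3LYP-D3(BJ)/def2-SVP in the gas phase that comes to 12.7 kcal/mol. Set against this number, the blind forecast of 17.0 kcal/mol for the barrier in electronic energy above the separated molecules at ωB97M-V/def2-TZVP//B3LYP-D3(BJ)/def2-SVP in the gas phase lies 4.3 kcal/mol over the calculated value. The ring closure as a whole comes with a reaction energy in electronic energy between the separate, relaxed molecules of the two sides at ωB97M-V/def2-TZVP//B3LYP-D3(BJ)/def2-SVP in the gas phase that comes to -37.0 kcal/mol.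

What remains is where the saddle point stands between the two ends of the path. A definition comes in here: by bond order is meant the Wiberg bond order in the IAO basis, by charge the IAO charge, at B3LYP-D3(BJ)/def2-SVP. In the computed structure, C2-C6 stands at 40% of its change in bond order at the transition state, and N3-C5 stands at 24% of its change in bond order. The three other bonds of the ring are described by a C6-C5 bond order of 1.52, a C2-N7 bond order of 1.28 and an N7-N3 bond order of 2.31. Over both new bonds, on average the two forming bonds stand at 32% of their change in bond order. On the position of the saddle point, the blind forecast that the transition state would be early holds: the saddle point is early.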